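`CCC(=O)c1ccc(/[N:6]=[C:9](\C)[N:8]=[N+:3]=[N-:4])cc1`

Three groups sit on the reacting atoms of the open-chain molecule, an aryl ring on N6 and both a methyl group and an azide chain on C9, as the drawn reaction shows: `CCC(=O)c1ccc(/[N:6]=[C:9](\C)[N:8]=[N+:3]=[N-:4])cc1>>CCC(=O)c1ccc(-[n:6]2[c:9](C)[n:8][n:3][n:4]2)cc1`. As drawn, from left to right, this step is an azide-tetrazole ring closure. The molecule on the left is an imidoyl azide. N6 is an imine nitrogen, bonded to the aryl ring and joined to C9 by a double bond. C9 carries the methyl group and is joined to N8 by a single bond. The azide chain runs from N8 through N3 to N4, with a formal positive charge on N3 and a formal negative charge on N4, the terminal atom, which bears no substituent. The aryl ring is a benzene ring with two substituents in para positions: N6 on one carbon and, on the opposite carbon, a propanoyl group, a ketone whose carbonyl carbon is attached directly to the ring. None of the bonds of this ketone group stands among those that change, and the same is true of the methyl group. No hydrogen atom moves, and the step involves one molecule alone. One bond forms: N4 closes onto N6, and N6-N4 is the new bond. No bond breaks as drawn. N6-C9 and N8-N3 each drop to a single bond, and C9-N8 rises to a double bond. What is new in the product is a five-membered tetrazole ring of N6, C9, N8, N3 and N4, with four ring nitrogens and one ring carbon; N6 now bears the aryl ring and two ring bonds, C9 bears the methyl group, and N3 and N4 carry no formal charge. The geometries come from B3LYP-D3(BJ)/def2-SVP; the barriers, electronic energies in the gas phase, count from the reactant at its lowest located minimum. 16.0 kcal/mol at B3LYP-D3(BJ)/def2-SVP, 15.8 kcal/mol at B3LYP-D3(BJ)/def2-TZVP: this step's barrier moves by -0.2 kcal/mol between the two. The class's own record, 355 steps computed alike: a median move of -0.1 kcal/mol, eight of ten from -0.5 kcal/mol to +0.7 kcal/mol: this step lies inside that span. The class's median move, -0.1 kcal/mol, is small: what counts on a next step of this class computed alike is the allowance: the barrier at B3LYP-D3(BJ)/def2-SVP with the median added came within 0.8 kcal/mol of the barrier at B3LYP-D3(BJ)/def2-TZVP in eight of ten or more of these steps. On this step itself 16.0 kcal/mol with the median added gives 15.9 kcal/mol, 0.1 kcal/mol from the 15.8 kcal/mol at B3LYP-D3(BJ)/def2-TZVP: within that allowance.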